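Note to self: start from the two partners. The diazo partner is `COC(=O)[C:7](C#N)=[N+:2]=[N-:3]`. C7 carries an ester group and a cyano group and has no hydrogen; it is bonded to N2, which is drawn with the plus charge, and the terminal N3 bears the minus charge. The alkyne partner is `CO[C:5]#[CH:9]`. C5 carries a methoxy group through its oxygen, and C9 is the terminal carbon with the one hydrogen.

The chain C7, N2, N3 has two ends open for bonding, C7 and N3, and the alkyne offers two carbons, C5 and C9. Two orientations are open on the drawing: C7 to C5 with N3 to C9, or C7 to C9 with N3 to C5. The product shows which one this step takes: `COC(=O)[C@:7]1(C#N)[N:2]=[N:3][CH:9]=[C:5]1OC`. Here C7 is bonded to C5 and N3 to C9, so the methoxy-bearing carbon stands right next to C7, and the hydrogen-bearing C9 stands next to N3.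

Read around the product ring: C7, N2, N3, C9, C5, five atoms, closing back on C7. N2 and N3 are joined by a double bond, and so are C9 and C5. C7 is now a saturated ring carbon holding the ester group and the cyano group. The ester group, the cyano group and the methoxy group all stay outside the ring, both nitrogens stay in the product, and no formal charges are left.

Counting on the drawing: two new bonds, and none breaks. Both new bonds belong to the same step. Its saddle point has the five reacting atoms in a ring, and there the ester carbonyl group is s-cis to the reacting C7-N2 double bond.

Energies are electronic, at B3LYP-D3(BJ)/def2-SVP; the barrier is counted from the complex of the two partners; each number in a solvent rests on single points at the gas-phase geometries and is set against the gas phase; 0.5 kcal/mol or less counts as about the same. For this step the calculation gives a barrier of 24.4 kcal/mol in the gas phase. Acetonitrile raises the barrier by 0.3 kcal/mol in the conductor-like model and raises it by 0.1 kcal/mol in SMD: both count as about the same as in the gas phase. Toluene raises the barrier by 0.2 kcal/mol in the conductor-like model and lowers it by 0.2 kcal/mol in SMD: both count as about the same as in the gas phase. Acetonitrile and toluene leave the barrier about where the other does, 0.1 kcal/mol apart, both in the conductor-like model. The charges are IAO charges. The labelled atoms are C7, N2 and N3 of the diazo partner and C5 and C9 of the alkyne partner: C7-C5 and N3-C9 form, C7-N2 drops to a single bond, C5-C9 drops to a double bond, and N2-N3 is drawn double on both sides. The labelled atoms bear 0.20 e less charge, whatever its sign, at the transition state than at the reactant end of the path. Of every 100 steps computed alike whose labelled atoms bear over 0.10 e less charge, signs aside, at the transition state, acetonitrile in the conductor-like model lowers the barrier in 31, leaves it about the same in 37 and raises it in 32: this step is one of the 37 with about the same barrier; in SMD acetonitrile leaves this step's barrier about the same.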